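The question is which bonds change between the labelled atoms in `C/C(c1ccncc1)=[C:4]1\[CH2:6][C:3](=O)[O:2]1>>CC(c1ccncc1)=[C:4]=[CH2:6].O=[C:3]=[O:2]`, and what stands at those atoms. The step drawn here, read from left to right, is a loss of carbon dioxide from a 4-alkylidene beta-lactone to an allene. C4 is an alkene carbon of the four-membered ring in `C/C(=[C:4]1\[CH2:6][C:3](=O)[O:2]1)c1ccncc1`: it carries O2 and C6 in the ring and a double bond to a carbon outside it. That outer carbon bears a methyl group and a pyridine ring, joined through the ring carbon opposite the nitrogen. C6 is a methylene group. C3 is the carbonyl carbon, with a double bond to an oxygen that carries no label and single bonds to C6 and O2. Two bonds break: C6-C3 and O2-C4. C6-C4 rises to a double bond. In the allene `[CH2:6]=[C:4]=C(C)c1ccncc1`, C4 is the central carbon and C6 the methylene end. C3-O2 rises to a double bond. C3 and its two oxygens make up the carbon dioxide `O=C=O`. The barriers told here are electronic energies, all at B3LYP-D3(BJ)/def2-SVP; a solvent model enters by single points alone, on the geometries optimised in the gas phase; every barrier is taken from the reactant at its lowest located minimum. The barrier of this step is 49.7 kcal/mol in the gas phase, 48.2 kcal/mol in a conductor-like polarizable continuum model of toluene: a change of -1.5 kcal/mol. Looking at all 60 counted steps of this class, the median of the shifts is -1.1 kcal/mol, and -1.9 kcal/mol to -0.2 kcal/mol is the span of eight in ten; this step belongs to those counted and lies within that span. As for a further step of this class, the barrier in the conductor-like model of toluene is estimated as the one in the gas phase less 1.1 kcal/mol; the margin that goes with the estimate is 0.9 kcal/mol, the farthest that the span runs from its median; the margin takes up the spread of the shift: how near a continuum model comes to a real solvent is another matter; the margin of this class is larger than half of its median shift (0.9 kcal/mol against 1.1 kcal/mol): in eight of ten counted steps the barrier shifts the same way, by -1.9 kcal/mol at one end and -0.2 kcal/mol at the other. This step's barrier by the rule is 49.7 kcal/mol less 1.1 kcal/mol, which is 48.6 kcal/mol; the calculation in the conductor-like model of toluene gives 48.2 kcal/mol; the two lie 0.4 kcal/mol apart, inside the margin; the barrier in the gas phase, left as it is, lies 1.5 kcal/mol from the value computed in the conductor-like model of toluene.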